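Two bonds are made or broken in the step `COC(=O)c1ccc([C:8](/[CH:1]=[CH:5]\[CH3:9])=[O:7])cc1>>COC(=O)c1ccc(/[C:8](=[CH:1]/[CH:5]=[CH2:9])[OH:7])cc1`: H9-O7 forms and H9-C9 breaks. H9 starts on C9, a methyl carbon joined to C5. C5 is double-bonded to C1, C1 is joined to the carbonyl carbon C8, and C8 carries O7 and a benzene ring whose ester group stands para to C8. In the drawn product the former H9 sits on O7 as a hydroxyl hydrogen, and C9 has become a methylene end. H9 thus moves between the two ends of the chain C9, C5, C1, C8, O7. That chain is redrawn as well: C9-C5 rises to a double bond, C5-C1 drops to a single bond, C1-C8 rises to a double bond and C8-O7 drops to a single bond. C1 and C5 each keep their one hydrogen, and the benzene ring and the ester group keep every bond as drawn. C8 is the atom that holds the benzene ring, and it carries no hydrogen on either side of the arrow.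

As drawn, from left to right, this step is a [1,5] sigmatropic shift of hydrogen from a methyl group, cis to the carbonyl group, to the oxygen of an enone or enal, giving a dienol.

Two matters stay open in these drawings: where H9 stands along the path, and how high the energy runs. Throughout, the level is B3LYP-D3(BJ)/def2-SVP in the gas phase, the energies are given in electronic energy and a barrier is counted from the minimum at the reactant end of the path, unless something else is named. Likewise, bond orders are Wiberg bond orders in the IAO basis.

How far does H9 stand from O7, and what bond order does H9-C9 have, near the start of the stretch in which the bonds change? 6% of the way along the stretch of the path in which the bonds change, the electronic energy at B3LYP-D3(BJ)/def2-SVP in the gas phase lies 9.6 kcal/mol above the minimum at the reactant end of the path; H9-O7 measures 1.78 Å (bond order 0.06), H9-C9 measures 1.10 Å (0.87).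

Where on the path does the transition state lie? The transition state lies at 42% of the stretch of the path in which the bonds change. How high does it stand? The climb to that point amounts to a 27.1 kcal/mol barrier in electronic energy above the minimum at the reactant end of the path at B3LYP-D3(BJ)/def2-SVP in the gas phase. Beside it stands a 30.1 kcal/mol barrier in electronic energy above the minimum at the reactant end of the path at ωB97M-V/def2-TZVP//B3LYP-D3(BJ)/def2-SVP in the gas phase. Is this transition state early, central or late? Early or late is judged here by the bond orders: on average the two forming and breaking bonds have come 53% of their way at the transition state (early under 40%, late over 60%), which makes it central; the place on the way, in per cent of the stretch, is a second measure. The path runs in one stage.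

Where do H9, O7 and C9 stand beyond the transition state? 51% of the way along the stretch of the path in which the bonds change, the electronic energy at B3LYP-D3(BJ)/def2-SVP in the gas phase lies 24.4 kcal/mol above the minimum at the reactant end of the path; H9-O7 measures 1.11 Å (bond order 0.58), H9-C9 measures 1.52 Å (0.26). The point at 51% of that stretch is not the path's end: its energy stands 14.9 kcal/mol above the minimum at the product end of the path. The step has a 9.5 kcal/mol reaction energy in electronic energy between the minima at the two ends of the path at B3LYP-D3(BJ)/def2-SVP in the gas phase.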